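A four-membered lactam, and it must fall into two pieces. The forecaster thought of a ring torn apart across two opposite bonds. I write the ring down as `C[C@H:6]1[C:5](=O)[NH:1][C@@H:2]1O`. The ring atoms are N1, C2, C6 and C5. C2 carries the hydroxyl group. C6 carries the methyl group. C5 is the carbonyl carbon, joined to N1. The pieces are `C/[CH:6]=[CH:2]/O` and `O=[C:5]=[NH:1]`. I commit to the bookkeeping. C6-C5 breaks. C2-N1 breaks. In the drawn products C2-C6 rises to a double bond and N1-C5 rises to a double bond.

Now the forecast, step by step. The forecaster reasoned that a fully even opening of such a ring should be disfavoured. It expected an uneven, stretched transition state with charge separation. The forecaster argued that the hydroxyl group would support positive character at C2 once C2-N1 stretches. It thought that N1 could carry negative character next to the carbonyl carbon. So C2-N1 was expected to be the more stretched of the two breaking bonds. C6-C5 was expected to trail and to stay partly bonded. The forecaster held that breaking a carbon-carbon bond and a carbon-nitrogen bond should cost a great deal of energy. It judged that relief from opening the ring and the new cumulated bonds would pay back only part of that. On position, the forecaster pictured both bonds as substantially but incompletely broken, so the transition state should be central.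

Then the calculation. I start with geometry. In the ring the calculation gives C6-C5 measuring 1.55 Å at the reactant end of the path and C2-N1 measuring 1.46 Å. At the saddle point it gives lengths of 1.68 Å for C6-C5 and 2.39 Å for C2-N1 at the transition state. I need bond orders next, and a convention for them: charges are IAO charges and bond orders are Wiberg bond orders in the IAO basis, at B3LYP-D3(BJ)/def2-SVP. With that, the bond order of C2-N1 at the transition state, 0.16, is smaller than that of C6-C5, 0.68. How far is each bond along? By the calculation, C6-C5 has covered 25% of the way to its product bond order at the transition state, and C2-N1 has covered 83% of the way to its product bond order. On the sequence, along the path C2-N1 changes before C6-C5. The two ring bonds that stay show a C2-C6 bond order of 1.18 at the transition state and an N1-C5 bond order of 1.52. I check the charges on the two ends of the stretched bond. For nitrogen the calculation gives a charge of -0.38 e on N1 at the reactant end of the path and a charge of -0.63 e on N1 at the transition state. For the carbon with the hydroxyl group it gives a charge of 0.20 e on C2 at the reactant end of the path and a charge of 0.27 e on C2 at the transition state. On average, the two breaking bonds have made 54% of their change in bond order on average. The calculation also gives a synchronicity of 0.47 at the transition state, and the path has a single stage.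

Now the energies. The convention comes here: unless something else is named, an energy here is an electronic energy at ωB97M-V/def2-TZVP on geometries from B3LYP-D3(BJ)/def2-SVP in the gas phase, and a barrier is counted from the minimum at the reactant end of the path. The calculation finds that on this one geometry the barrier in electronic energy above the minimum at the reactant end of the path in the gas phase comes to 40.6 kcal/mol at B3LYP-D3(BJ)/def2-SVP, 44.3 kcal/mol at M06-2X/def2-TZVP and 44.3 kcal/mol at ωB97M-V/def2-TZVP. Across the whole step it gives a reaction energy of 11.8 kcal/mol in electronic energy between the minima at the two ends of the path at ωB97M-V/def2-TZVP//B3LYP-D3(BJ)/def2-SVP in the gas phase.

Item by item, then. On the carbon-carbon distance, the blind forecast of 2.00 Å for C6-C5 at the transition state came out 0.32 Å too long. On the carbon-nitrogen distance, the forecast of 2.20 Å for C2-N1 came out 0.19 Å too short. On the position along the path, the blind forecast that the transition state would be central holds: this is a central transition state. On the height, the blind forecast of 40.0 kcal/mol for the barrier in electronic energy above the minimum at the reactant end of the path at ωB97M-V/def2-TZVP//B3LYP-D3(BJ)/def2-SVP in the gas phase came out 4.3 kcal/mol too low.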